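Notes to self on one fork. Both paths start from the same two molecules: the dipole `COC(=O)C[N+:5](=[CH2:3])[O-:8]` and the alkene `C[C:7]1=[C:6](C)C(=O)OC1=O`. In the dipole, N5 carries the positive formal charge and O8 the negative one. C3 is a methylene end, doubly bonded to N5, and N5 also holds a methylene arm that ends in a methyl ester group. In the alkene, C7 and C6 are the doubly bonded ring carbons, and each of them bears a methyl group. Their ring has five atoms, closed by an oxygen between two carbonyl carbons.

Reading the drawing, C3-C7 and O8-C6 are the two new bonds. C7-C6 drops to a single bond, and C3-N5 drops to a single bond as well. The formal charges are gone on the product side, and a new ring of five atoms holds N5, C3, C7, C6 and O8. That ring shares the edge C7-C6 with the old ring.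

The bonds are the same on both sides of the fork. Path 2 ends in `COC(=O)C[N:5]1[CH2:3][C@@:7]2(C)C(=O)OC(=O)[C@@:6]2(C)[O:8]1`, and path 1 ends in `COC(=O)C[N:5]1[CH2:3][C@:7]2(C)C(=O)OC(=O)[C@:6]2(C)[O:8]1`, but these are mirror images, and each path gives both. The paths therefore go by name. Path 2 is exo: the rest of the alkene's ring, the ring that holds C7 and C6, points away from N5, the dipole's middle atom. Path 1 is endo: that ring points to the side of N5.

Open questions. How long are the two new bonds at each transition state? How high is each barrier? Which path comes out with the smaller barrier, and by how much? Do the two transition states differ in charge, or in their place along the path?

Path 2 goes first. At its transition state the reacting atoms form the ring of five, and the optimised structure has lengths of 2.11 Å for C3-C7 and 2.02 Å for O8-C6 at the transition state of path 2. Path 1 passes through a ring of the same size, and its saddle point shows lengths of 2.03 Å for C3-C7 and 2.07 Å for O8-C6 at the transition state of path 1.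

Now the energies. What follows is electronic energy at ωB97M-V/def2-TZVP on geometries from B3LYP-D3(BJ)/def2-SVP in the gas phase, with each barrier counted from the separated molecules, wherever nothing else is named. Then the two barriers. Going from path 2 to path 1 lowers the barrier in electronic energy above the separated molecules at ωB97M-V/def2-TZVP//B3LYP-D3(BJ)/def2-SVP in the gas phase by 4.2 kcal/mol, from 11.8 kcal/mol to 7.6 kcal/mol. For the fork itself, path 1 is favoured over path 2, of the paths computed. The closed rings on the exo side come with a reaction energy of -29.2 kcal/mol in electronic energy between the separate, relaxed molecules of the two sides at ωB97M-V/def2-TZVP//B3LYP-D3(BJ)/def2-SVP in the gas phase on path 2. Next to that, the endo side stands at a reaction energy of -30.2 kcal/mol in electronic energy between the separate, relaxed molecules of the two sides at ωB97M-V/def2-TZVP//B3LYP-D3(BJ)/def2-SVP in the gas phase on path 1. The gap between these two reaction energies can only come from the conformers computed. One more pair of barriers belongs in these notes, and here the barrier in electronic energy above the separated molecules at B3LYP-D3(BJ)/def2-SVP in the gas phase on path 2, 4.5 kcal/mol, is higher than that on path 1, 0.4 kcal/mol.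

What sets the two transition states apart? Charge is the obvious place to look, on the four atoms that take up the new bonds. By bond order is meant the Wiberg bond order in the IAO basis, by charge the IAO charge, at B3LYP-D3(BJ)/def2-SVP. The two paths are about the same in the charge on C3, the charge on O8, the charge on C7 and the charge on C6, all at the transition state. As for the place of the saddle point along each path, the transition state is central in both paths.

That leaves the geometry of the ring. The carbon-carbon contact comes up now. C3-C7 at the transition state of path 2, 2.11 Å, is longer than that bond at the transition state of path 1, 2.03 Å. The oxygen-carbon contact gets the same comparison. O8-C6 at the transition state of path 2, 2.02 Å, is shorter than that bond at the transition state of path 1, 2.07 Å. Does the C3-C7 distance at the transition state go along with the barrier?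

In this pair the lower barrier in electronic energy above the separated molecules at ωB97M-V/def2-TZVP//B3LYP-D3(BJ)/def2-SVP in the gas phase goes with the shorter C3-C7 distance at the transition state.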